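The bonds at stake in `FC(F)(F)[C@H:5]([C@H:2](F)[CH:6]=[CH2:3])[CH:8]=[CH2:9]>>FC(F)(F)/[CH:5]=[CH:8]/[CH2:9][CH2:3]/[CH:6]=[CH:2]/F` are C3-C9, which has to be made, and C2-C5, which has to be broken. C2 carries the fluorine and C5 carries the trifluoromethyl group. Each of these two carbons also carries a vinyl arm: C6 and C3 on one side, C8 and C9 on the other. The arm ends, C3 and C9, are the atoms that join. The double bonds have to shift as well: C3-C6 drops to a single bond and C8-C9 drops to a single bond, while C6-C2 rises to a double bond and C5-C8 rises to a double bond. What comes out is an open chain with fluorine at one end and the trifluoromethyl group at the other.

The step drawn here, read from left to right, is a Cope rearrangement.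

The saddle point and the minima on both sides were optimised at B3LYP-D3(BJ)/def2-SVP in the gas phase, and at the saddle point the reacting atoms form a ring of six atoms in a boat shape. Anyone planning around this step has two questions. How high is the barrier? And how far does that number differ from level to level on those optimised structures?

Unless something else is named, barriers are counted from the reactant at its lowest located minimum and given in electronic energy, in the gas phase, at B3LYP-D3(BJ)/def2-SVP. The calculation gives the step a barrier of 39.2 kcal/mol at B3LYP-D3(BJ)/def2-SVP in the gas phase, in electronic energy, above the reactant at its lowest located minimum. Going from reactant to product, it comes with a -1.4 kcal/mol reaction energy at B3LYP-D3(BJ)/def2-SVP in the gas phase, in electronic energy, between the reactant and the product, each at its lowest located minimum.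

Next comes a single point on those structures. Here the step has a barrier of 45.8 kcal/mol at M06-2X/def2-TZVP//B3LYP-D3(BJ)/def2-SVP in the gas phase, in electronic energy, above the reactant at its lowest located minimum. From reactant to product, this single point gives a -0.9 kcal/mol reaction energy at M06-2X/def2-TZVP//B3LYP-D3(BJ)/def2-SVP in the gas phase, in electronic energy, between the reactant and the product, each at its lowest located minimum. In electronic energy in the gas phase, the change from B3LYP-D3(BJ)/def2-SVP to M06-2X/def2-TZVP//B3LYP-D3(BJ)/def2-SVP raises the barrier, counted from the reactant at its lowest located minimum, by 6.6 kcal/mol.

A further single point on those structures remains. With it the step has a barrier of 42.0 kcal/mol at PBE0-D3(BJ)/def2-SVP//B3LYP-D3(BJ)/def2-SVP in the gas phase, in electronic energy, above the reactant at its lowest located minimum. From reactant to product, the step then shows a -2.3 kcal/mol reaction energy at PBE0-D3(BJ)/def2-SVP//B3LYP-D3(BJ)/def2-SVP in the gas phase, in electronic energy, between the reactant and the product, each at its lowest located minimum. In electronic energy in the gas phase, the change from B3LYP-D3(BJ)/def2-SVP to PBE0-D3(BJ)/def2-SVP//B3LYP-D3(BJ)/def2-SVP raises the barrier, counted from the reactant at its lowest located minimum, by 2.8 kcal/mol.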